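I start with what is drawn. The step on paper: `C[C:1](CO)=[CH2:6].Fc1c(F)c(F)c([C:4](=[O:2])[O:8][OH:3])c(F)c1F>>C[C@:1]1(CO)[CH2:6][O:3]1.Fc1c(F)c(F)c([C:4]([OH:2])=[O:8])c(F)c1F` C1 carries a methyl group and a hydroxymethyl group. C1 is double-bonded to C6, a methylene end. In the other partner, C4 sits on a ring with five fluorine atoms. C4 also carries O2 as a carbonyl oxygen and O8 as a single-bonded oxygen. O8 is joined to O3, and O3 holds H3.

The step drawn here, read from left to right, is an epoxidation of an alkene by a peracid (the Prilezhaev reaction).

I list what must change. C6-O3 forms. C1-O3 forms. H3-O2 forms. O3-H3 breaks. O3-O8 breaks. So three bonds form and two break. O3 ends up on both C1 and C6, and H3 ends up on O2. C6-C1 drops to a single bond. C4-O2 drops to a single bond. O8-C4 rises to a double bond.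

What would one expect from these structures? The forecaster reasoned that one transition state would carry all of these changes. The forecaster reasoned that O3-O8 would have to loosen to make O3 electrophilic. It expected that stretching to run ahead of the formation of C1-O3. The forecaster thought the five fluorine atoms would make the peracid a better electrophile. It expected them to pull the transition state to an early position. It expected them to lower the barrier as well.

Now I commit to the path. Energies need a convention: the level is B3LYP-D3(BJ)/def2-SVP in the gas phase and the energies are given in electronic energy, unless something else is named; a barrier is counted from the complex of the two partners. Bonds need one too: the charges are IAO charges and the bond orders are of Wiberg's kind, in the IAO basis.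

How many stages does the path have? The blind forecast that the path would run in one stage holds: the path runs in one stage.

I watch O3 and the atoms around it. At 24% of the stretch of the path in which the bonds change the electronic energy at B3LYP-D3(BJ)/def2-SVP in the gas phase is 14.4 kcal/mol above the complex of the two partners, with C6-O3 at 2.15 Å (bond order 0.24), C1-O3 at 2.33 Å (0.15), H3-O2 at 1.71 Å (0.11), O3-H3 at 1.00 Å (0.74), O3-O8 at 1.74 Å (0.62).

Where does the transition state lie? The transition state comes at 31% of the stretch of the path in which the bonds change.

How far have the changing bonds come at that point? The blind forecast that the transition state would be early holds: judged by how far the bond changes have come at the transition state, 23% on average (under 40% early, over 60% late), the transition state is early; the per cent of the stretch says where it lies on the way, which is another measure.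

I turn to the height of the climb. The climb comes out as a 23.1 kcal/mol barrier in electronic energy above the complex of the two partners at ωB97M-V/def2-TZVP//B3LYP-D3(BJ)/def2-SVP in the gas phase. The path itself carries a 14.8 kcal/mol barrier in electronic energy above the complex of the two partners at B3LYP-D3(BJ)/def2-SVP in the gas phase. The blind forecast of 13.0 kcal/mol for the barrier in electronic energy above the complex of the two partners at B3LYP-D3(BJ)/def2-SVP in the gas phase lies 1.8 kcal/mol under the calculated value and counts as a hit.

Do the bonds change together or one after the other? The blind forecast that O3-O8 would change before C1-O3 along the path holds: along the path O3-O8 changes before C1-O3.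

I pin that down on the two bonds themselves. O3-O8 reaches half of its change at 35% of the stretch of the path in which the bonds change, and C1-O3 reaches half of its change at 66% of that stretch.

Next I take C6-O3 against H3-O2. Along the path C6-O3 changes before H3-O2.

What about H3, between O3 and O2? Along the path H3-O2 and O3-H3 change together.

I return to the same atoms once more. At 99% of the stretch of the path in which the bonds change the electronic energy at B3LYP-D3(BJ)/def2-SVP in the gas phase is 31.2 kcal/mol below the complex of the two partners, with C6-O3 at 1.45 Å (bond order 0.92), C1-O3 at 1.72 Å (0.74), H3-O2 at 1.05 Å (0.65), O3-H3 at 1.54 Å (0.19), O3-O8 at 2.37 Å (0.02).

The point at 99% of that stretch is not the path's end: its energy stands 31.0 kcal/mol above the minimum at the product end of the path. The calculation gives a reaction energy in electronic energy between the minima at the two ends of the path at B3LYP-D3(BJ)/def2-SVP in the gas phase that comes to -62.2 kcal/mol.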